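Trust the drawing and nothing else for now: `O=C1CC[N+:9](=[CH2:1])[N-:7]1.C1CC1[C:8]#[CH:4]>>O=C1CC[N:9]2[CH2:1][CH:4]=[C:8](C3CC3)[N:7]12`. On the left stands a five-membered ring with a carbonyl group in it. Its atom N7 carries the formal negative charge and is bonded to the carbonyl carbon and to N9. N9 carries the formal positive charge and holds, outside the ring, the methylene end C1 by a double bond. The other molecule is a terminal alkyne: C4 bears one hydrogen, and C8 bears a cyclopropyl group. The right-hand side shows a new ring closed through C1, C4, C8, N7 and N9, with the carbonyl group still beside N7. The cyclopropyl group stays on C8 there. Two bonds form, C1-C4 and N7-C8. C1-N9 drops to a single bond, and C4-C8, triple in the alkyne, stands as a double bond on the right. As drawn, from left to right, this step is a 1,3-dipolar cycloaddition of an azomethine imine to an alkyne.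

The drawing ends there, and the questions start. Some terms need pinning down for them. Here the level is B3LYP-D3(BJ)/def2-SVP in the gas phase, energies are told in electronic energy and a barrier is measured from the complex of the two partners, save where something else is named. Likewise, by bond order is meant the Wiberg bond order in the IAO basis.

Where on the path does the transition state lie? The transition state is reached at 32% of the stretch of the path in which the bonds change. How far have the bond changes come by then? Judged by how far the bond changes have come at the transition state, 28% on average (under 40% early, over 60% late), the transition state is early; the per cent of the stretch says where it lies on the way, which is another measure. What do C1-C4 and N7-C8 look like at that very point? The point at 32% of the stretch of the path in which the bonds change has an electronic energy at B3LYP-D3(BJ)/def2-SVP in the gas phase of 13.0 kcal/mol above the complex of the two partners, with 2.13 Å for C1-C4 (bond order 0.37), 2.42 Å for N7-C8 (0.20). How high is the barrier, then? The calculation gives a barrier of 13.0 kcal/mol in electronic energy above the complex of the two partners at B3LYP-D3(BJ)/def2-SVP in the gas phase. Right beside it stands a barrier of 16.1 kcal/mol in electronic energy above the complex of the two partners at ωB97M-V/def2-TZVP//B3LYP-D3(BJ)/def2-SVP in the gas phase.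

Which of the two new bonds has moved further at the transition state? At the transition state, C1-C4 is further along than N7-C8. And do C1-C4 and N7-C8 change together or one after the other? Along the path C1-C4 changes before N7-C8. When does each reach half of its change? C1-C4 reaches half of its change at 40% of the stretch of the path in which the bonds change, and N7-C8 reaches half of its change at 64% of that stretch. The path has a single stage.

And what has become of C1-C4 and N7-C8 in the closing part of the stretch? The point at 97% of the stretch of the path in which the bonds change has an electronic energy at B3LYP-D3(BJ)/def2-SVP in the gas phase of 35.8 kcal/mol below the complex of the two partners, with 1.53 Å for C1-C4 (bond order 1.00), 1.53 Å for N7-C8 (0.96). At 97% of that stretch the path is not yet at its end: the energy there lies 15.7 kcal/mol above the minimum at the product end of the path. The step as a whole comes to a -51.5 kcal/mol reaction energy in electronic energy between the minima at the two ends of the path at B3LYP-D3(BJ)/def2-SVP in the gas phase.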